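`COC(=O)[N-:1][N+:6](C)=[CH2:4].N#CC[C:5]#[CH:2]>>COC(=O)[N:1]1[N:6](C)[CH2:4][CH:2]=[C:5]1CC#N`

`COC(=O)[N-:1][N+:6](C)=[CH2:4].c1cc([C:5]#[CH:2])ccn1>>COC(=O)[N:1]1[N:6](C)[CH2:4][CH:2]=[C:5]1c1ccncc1`

The pair shown is made of two reactions of a single class: each time, from left to right as drawn, a 1,3-dipolar cycloaddition of an azomethine imine to an alkyne.

The single change between the two structures is the group on C5: a cyanomethyl group in the cyanomethyl member, a 4-pyridyl group in the 4-pyridyl member. On the left-hand side of both reactions stands the same azomethine imine, with a formal negative charge on N1, which bears a methoxycarbonyl group, and a formal positive charge on N6, which bears a methyl group and is doubly bonded to the methylene carbon C4. Beside it stands a terminal alkyne, in which C2 carries the hydrogen and C5 the varied group. The right-hand side of each reaction is a neutral five-membered ring with two adjacent nitrogen atoms. Its ring atoms are N1, N6, C4, C2 and C5. The right-hand side has two bonds that the left-hand side lacks: C4-C2 and N1-C5. C4-N6 drops to a single bond, C2-C5 drops to a double bond, and the formal charges are gone. No bond breaks. The varied group sits directly on C5, an atom whose bonds change: on the left-hand side C5 is an alkyne carbon, on the right-hand side a ring carbon joined to N1 and doubly bonded to C2. In the cyanomethyl member the atom attached to C5 is a methylene carbon, and the cyano group stands one atom off from C5, outside the ring. In the 4-pyridyl member the atom attached to C5 is a carbon of the pyridine ring, and the pyridine nitrogen stands opposite that carbon, across the ring.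

Two reaction energies within 1.0 kcal/mol of each other are too close to call; otherwise the more negative one is named as the lower; the same structures, those optimised at B3LYP-D3(BJ)/def2-SVP, are used at both levels; only the level changes; the reaction energies stay electronic and in the gas phase; both reaction energies are defined alike: the difference between the separate, relaxed molecules of the two sides, with the left-hand side subtracted.

Taken at B3LYP-D3(BJ)/def2-SVP, the reaction energy is -72.5 kcal/mol in the cyanomethyl member's case and -66.7 kcal/mol in the 4-pyridyl member's: a difference of 5.8 kcal/mol, and the cyanomethyl member lies lower.

At B3LYP-D3(BJ)/def2-TZVP, -63.4 kcal/mol is computed as the reaction energy of the cyanomethyl member, -57.5 kcal/mol as that of the 4-pyridyl member: a difference of 5.9 kcal/mol, and the cyanomethyl member lies lower.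

The difference, the 4-pyridyl member's reaction energy less the cyanomethyl member's, is what a formal exchange would cost or give: the 4-pyridyl member's reaction forwards together with the cyanomethyl member's backwards.

The shifts from B3LYP-D3(BJ)/def2-SVP to B3LYP-D3(BJ)/def2-TZVP are +9.1 kcal/mol (the cyanomethyl member) and +9.2 kcal/mol (the 4-pyridyl member): the difference goes from +5.8 kcal/mol to +5.9 kcal/mol, a change of 0.1 kcal/mol.

From 257 reactions of this class 263 pairs were formed and counted: signs aside, the median is 9.1 kcal/mol for a reaction energy's shift and 0.4 kcal/mol for a difference's change, and 0.8 kcal/mol bounds the change in eight pairs out of ten; a lower member is named at B3LYP-D3(BJ)/def2-SVP in 197 pairs; at B3LYP-D3(BJ)/def2-TZVP that member stays lower in 189, gives way in none, and the call is too close in 8; this pair was itself counted for the class.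

If a pair is a new one of this class, carry the difference at B3LYP-D3(BJ)/def2-SVP over unchanged; eight times out of ten the difference at B3LYP-D3(BJ)/def2-TZVP lies within 0.8 kcal/mol of that; of the 197 ranked pairs the ranking survives in 189; single reaction energies are shifted at least twice as much, 9.1 kcal/mol against 0.4 kcal/mol in the median; the counts compare one setting with the other and give no verdict on either level.

This pair's own difference changes by 0.1 kcal/mol between the two settings, within the rule's 0.8 kcal/mol; and the cyanomethyl member keeps the lower reaction energy from B3LYP-D3(BJ)/def2-SVP to B3LYP-D3(BJ)/def2-TZVP.

How often such an estimate holds was counted on some computed cases of the class; for further cases it may hold less often.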